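`C/[N:7]=[CH:9]/[O:2][c:1]1ccccn1>>C[N:7]([CH:9]=[O:2])[c:1]1ccccn1`

`C/[N:7]=[CH:9]/[O:2][c:1]1ccc(F)cn1>>C[N:7]([CH:9]=[O:2])[c:1]1ccc(F)cn1`

As drawn, from left to right, either reaction is a Chapman rearrangement.

One ring position separates the two starting molecules: the ring carbon three bonds from C1, going round either way, carries a hydrogen in the hydrogen member and a fluorine in the fluoro member. Everything else in the two drawings is the same. Each molecule has a six-membered pyridine ring whose C1, the carbon next to the ring nitrogen, holds the oxygen O2. O2 leads on to C9, a carbon with one hydrogen, and C9 is double-bonded to N7, which carries a methyl group. The same bonds change in both members. The C1-N7 bond forms and the C1-O2 bond breaks in the same step. Along the chain, O2-C9 rises to a double bond and C9-N7 drops to a single bond. The fluorine stands on a ring carbon that neither gains nor loses a bond and is not next to one that does; it sits further off from the reacting atoms. Each product is a formamide: N7 bears the methyl group, the ring at C1 and the carbon C9, which holds O2 as its carbonyl oxygen. The fluoro member's product keeps the fluorine on the same ring carbon.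

No lower barrier is named where the two lie within 1.0 kcal/mol; both kinds of energy are asked on one set of geometries, optimised at B3LYP-D3(BJ)/def2-SVP, with the harmonic frequencies from there; every barrier below is computed at B3LYP-D3(BJ)/def2-SVP in the gas phase; either member's barrier starts from the reactant at its lowest located minimum; zero-point-corrected means that the zero-point energy of the harmonic vibrations is added to the electronic energy.

For the hydrogen member the barrier in electronic energy is 40.0 kcal/mol, for the fluoro member it is 41.1 kcal/mol, a gap of 1.1 kcal/mol with the hydrogen member as the lower.

In the zero-point-corrected energy, the hydrogen member has a barrier of 38.3 kcal/mol and the fluoro member one of 39.4 kcal/mol; the gap is 1.1 kcal/mol, and the lower barrier is the hydrogen member's.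

Between electronic energy and the zero-point-corrected energy the two barriers move by -1.7 kcal/mol (the hydrogen member) and -1.7 kcal/mol (the fluoro member): taken as the fluoro member's barrier less the hydrogen member's, the gap is +1.1 kcal/mol before the change and after, no move to the tenth.

Among 178 counted pairs that 132 reactions of the class form, 1.6 kcal/mol is the median size of a barrier's move and 0.2 kcal/mol that of a gap's; eight of ten gaps move by 0.3 kcal/mol or less; where the gap is called in electronic energy, in 99 pairs, the order holds in the zero-point-corrected energy in 86, turns in none and is too close to call in 13; this pair is among those counted.

For a further pair of this class, the gap in electronic energy carries over to the zero-point-corrected energy as it is, within 0.3 kcal/mol in eight cases of ten; the barriers themselves move at least twice as far: 1.6 kcal/mol in the median against 0.2 kcal/mol; these numbers are on the change of the kind of energy alone, not on how true the harmonic treatment is.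

This pair's own move of the gap, 0.0 kcal/mol, lies within the 0.3 kcal/mol of eight in ten; the hydrogen member has the lower barrier in electronic energy and in the zero-point-corrected energy alike: the order holds.

How often such an estimate holds was counted on some computed cases of the class; for further cases it may hold less often.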